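How does the ester-bearing ring in this step take up the alkyne, and how high is the climb?

Let us start with what the drawing shows. In the six-membered ring of `COC(=O)[c:9]1[n:11][n:8][cH:5][n:4][n:3]1`, C9 carries the ester group and sits between N3 and N11, while C5 carries a hydrogen and sits between N4 and N8. In `[CH:10]#[C:6]c1cccs1`, a triple bond joins C6 and C10: C6 bears the thienyl group, and C10 bears a hydrogen. The whole step reads `COC(=O)[c:9]1[n:11][n:8][cH:5][n:4][n:3]1.c1csc([C:6]#[CH:10])c1>>COC(=O)[C@@:9]12[N:11]=[N:8][C@@H:5]([N:4]=[N:3]1)[C:6](c1cccs1)=[CH:10]2`.

As drawn, from left to right, this step is a Diels-Alder reaction of an azine with an alkyne.

Two new bonds form in the same step, C9-C10 and C5-C6. N3-N4 and N11-N8 rise to double bonds in the bridged product as drawn, and C6-C10 drops from a triple to a double bond.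

From the structures the forecaster reasoned that the thienyl group would donate into the triple bond. It expected C10 to be the more nucleophilic end. It mistook C9 for the more electrophilic carbon because the carbonyl pulls on it directly, whereas such an acceptor makes the far carbon, C5, the more electrophilic one. On the forecaster's premise, the first contact should join C10 to C9, with C9-C10 the more advanced bond and C5-C6 lagging. The forecaster concluded that both bonds would still belong to a single stage of the path.

The forecaster argued that the ester would make the ring a reactive partner but that an alkyne would be a sluggish one. It thought the thienyl group would supply only moderate donation. From that balance it guessed a figure for the barrier. The forecaster judged the transition state central because forming two new bonds should release energy.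

Now we can follow the path in the calculation. Energies are given in electronic energy at B3LYP-D3(BJ)/def2-SVP in the gas phase and a barrier is counted from the complex of the two partners, unless something else is named. Bond orders are Wiberg bond orders in the IAO basis.

Watch C9-C10 and C5-C6: once 1% of the stretch of the path in which the bonds change lies behind, the electronic energy at B3LYP-D3(BJ)/def2-SVP in the gas phase has come to 11.3 kcal/mol above the complex of the two partners; C9-C10 measures 2.51 Å (bond order 0.07), C5-C6 measures 2.80 Å (0.04).

Where does the transition state lie on this path? The transition state is reached at 38% of the stretch of the path in which the bonds change.

Look again at C9-C10 and C5-C6: once 38% of the stretch of the path in which the bonds change lies behind, the electronic energy at B3LYP-D3(BJ)/def2-SVP in the gas phase has come to 20.7 kcal/mol above the complex of the two partners; C9-C10 measures 2.00 Å (bond order 0.42), C5-C6 measures 2.46 Å (0.19).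

How high is this point? The climb comes out as a 23.0 kcal/mol barrier above the complex of the two partners, in electronic energy at ωB97M-V/def2-TZVP//B3LYP-D3(BJ)/def2-SVP in the gas phase. Along the path itself, the calculation gives a 20.7 kcal/mol barrier above the complex of the two partners, in electronic energy at B3LYP-D3(BJ)/def2-SVP in the gas phase. The blind forecast of 17.0 kcal/mol for the barrier in electronic energy above the complex of the two partners at B3LYP-D3(BJ)/def2-SVP in the gas phase lies 3.7 kcal/mol under the calculated value.

How far have the bond changes come there? The blind forecast that the transition state would be central does not hold: judged by how far the bond changes have come at the transition state, 29% on average (under 40% early, over 60% late), the transition state is early; the per cent of the stretch says where it lies on the way, which is another measure.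

Do C9-C10 and C5-C6 change together, or one after the other? The blind forecast that C9-C10 would change before C5-C6 along the path holds: along the path C9-C10 changes before C5-C6. C9-C10 is further along than C5-C6 at the transition state. C9-C10 reaches half of its change at 44% of the stretch of the path in which the bonds change, and C5-C6 reaches half of its change at 67% of that stretch.

And how many stages does the path have? The blind forecast that the path would run in one stage holds: the path runs in one stage.

The path goes on beyond the point at 38% of the stretch of the path in which the bonds change: the energy there is still 54.3 kcal/mol above the minimum at the product end of the path. The step as a whole has a reaction energy of -33.6 kcal/mol between the minima at the two ends of the path, in electronic energy at B3LYP-D3(BJ)/def2-SVP in the gas phase.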